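How readily should these two molecules combine? That would be the forecaster's first thought on seeing the structures.

The step as drawn: `C=C/[CH:9]=[N+:4](\C)[CH2-:8].C[C:1](CC#N)=[CH2:6]>>C=C[C@H:9]1[N:4](C)[CH2:8][C@:1](C)(CC#N)[CH2:6]1`.

As drawn, from left to right, this step is a 1,3-dipolar cycloaddition of an azomethine ylide to an alkene.

Partner A is `C=C/[CH:9]=[N+:4](/[CH2-:8])C`, which bears N4, C8 and C9, and partner B is `[CH2:6]=[C:1](C)CC#N`, which bears C1 and C6.

Which atoms meet? In partner A, N4 carries a methyl group and stands between C9 and the methylene end C8, and C9 carries the vinyl group. In partner B, C1 carries a methyl group and a methylene that bears the cyano group, while C6 is the terminal alkene carbon. C9-C6 and C8-C1 form, closing a five-membered ring of C9, N4, C8, C1 and C6. In the product, C1 has four carbon neighbours.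

How high should the barrier be? The forecaster judged that a high-lying filled orbital on the ylide would let it react readily even with an unactivated alkene. It reasoned that a methylene between the cyano group and the double bond would leave the acceptor orbital of the alkene unlowered. The forecaster expected that lack of activation to raise the barrier somewhat, and it expected the quaternary centre at C1 to add a further cost.

Which forming bond should be the shorter? The forecaster argued that the quaternary centre would keep C8-C1 longer and less developed. C9-C6 should be shorter and more advanced, since the unsubstituted C6 could approach closely.

What should the transition state look like? The forecaster inferred that a strongly exothermic addition of a reactive dipole would have an early transition state.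

Now to the calculation, and first to the energy of the whole step. Unless something else is named, an energy here is an electronic energy at ωB97M-V/def2-TZVP on geometries from B3LYP-D3(BJ)/def2-SVP in the gas phase and a barrier is counted from the separated molecules. The calculation gives a reaction energy of -70.4 kcal/mol between the separate, relaxed molecules of the two sides, in electronic energy at ωB97M-V/def2-TZVP//B3LYP-D3(BJ)/def2-SVP in the gas phase.

Which frontier pairing lies closer? The gap from the HOMO of partner B to the LUMO of partner A at B3LYP-D3(BJ)/def2-SVP, 6.5 eV, is larger than the gap from the HOMO of partner A to the LUMO of partner B at B3LYP-D3(BJ)/def2-SVP, 4.1 eV.

What does each partner pay to reach the saddle point? The electronic distortion energy of partner A at B3LYP-D3(BJ)/def2-SVP in the gas phase, 7.1 kcal/mol, and that of partner B, 7.8 kcal/mol, are about the same. Set against these costs is an electronic interaction energy of -17.5 kcal/mol between the two distorted partners at the transition state at B3LYP-D3(BJ)/def2-SVP in the gas phase.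

How high is the saddle point? The climb inside the bound pair comes to a 5.9 kcal/mol barrier above the complex of the two partners, in electronic energy at ωB97M-V/def2-TZVP//B3LYP-D3(BJ)/def2-SVP in the gas phase. From the free molecules, the count comes to a -0.3 kcal/mol barrier above the separated molecules, in electronic energy at ωB97M-V/def2-TZVP//B3LYP-D3(BJ)/def2-SVP in the gas phase. Concerning the barrier, the blind forecast of 13.0 kcal/mol for the barrier in electronic energy above the separated molecules at ωB97M-V/def2-TZVP//B3LYP-D3(BJ)/def2-SVP in the gas phase lies 13.3 kcal/mol over the calculated value. Counted from the separated molecules this barrier is negative: the two first bind to a complex 6.2 kcal/mol below them, and the saddle point still lies below where they started.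

How long are the forming bonds at the saddle point? The optimised structure has C9-C6 measuring 2.44 Å at the transition state. The forecast of 2.20 Å for C9-C6 is 0.24 Å shorter than the calculated value. On the opposite side of the ring, the structure has C8-C1 measuring 2.39 Å. The forecast of 2.40 Å for C8-C1 is 0.01 Å longer than the calculated value and counts as a hit. The path ends with C9-C6 measuring 1.55 Å at the product end of the path and C8-C1 measuring 1.57 Å.

How far have the bonds come at the saddle point? By bond order is meant the Wiberg bond order in the IAO basis, at B3LYP-D3(BJ)/def2-SVP. The forming bonds stand at a bond order of 0.25 for C9-C6 at the transition state and a bond order of 0.27 for C8-C1. Within the old frameworks, the structure has a bond order of 1.28 for C9-N4, a bond order of 1.61 for C6-C1 and a bond order of 1.30 for N4-C8. C9-C6 has covered 25% of the way to its product bond order, and C8-C1 has covered 28% of the way to its product bond order. On average the two forming bonds stand at 27% of their change in bond order. At the transition state, C8-C1 and C9-C6 are about equally far along, and the structure carries a synchronicity of 0.95 at the transition state. The path has a single stage. As for the look of the transition state, the blind forecast that the transition state would be early holds: this is an early transition state.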